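Bonds to make and unmake in `[N-:2]=[N+:8]=[O:1].CO/[CH:3]=[CH:6]/C>>CO[C@@H:3]1[O:1][N:8]=[N:2][C@H:6]1C`: O1-C3 forms, N2-C6 forms, O1-N8 drops to a single bond, and C3-C6 drops to a single bond. As drawn, from left to right, this step is a 1,3-dipolar cycloaddition of nitrous oxide to an alkene. Nitrous oxide, `[N-:2]=[N+:8]=[O:1]`, is the chain N2, N8, O1 with N8 in the middle; N8 carries the positive formal charge and N2 the negative one. In the alkene, `C/[CH:6]=[CH:3]/OC`, C3 bears the methoxy group and a hydrogen, C6 bears the methyl group and a hydrogen, and the two groups are drawn trans. The product, `CO[C@@H:3]1[O:1][N:8]=[N:2][C@H:6]1C`, is one molecule with a five-membered ring, running C3, O1, N8, N2, C6 and back to C3, and it has no formal charges. C3 ends up bonded to two oxygens, O1 and the methoxy oxygen; C6 is bonded to N2 and the methyl carbon. Both are stereocentres as drawn. A reaction energy is the difference between the separate, relaxed molecules of the two sides; the two levels differ in how the energy is computed, not in the structures: the geometries are those of B3LYP-D3(BJ)/def2-SVP; the energies are electronic, in the gas phase. From B3LYP-D3(BJ)/def2-SVP to ωB97M-V/def2-TZVP this step's reaction energy goes from -11.6 kcal/mol to -17.5 kcal/mol; that is a shift of -5.9 kcal/mol. Over 284 counted steps of this class, the median shift is -4.8 kcal/mol, with eight of ten between -6.0 kcal/mol and -3.9 kcal/mol; among those counted, this step lies inside that span. For a further step in this class, the reaction energy at ωB97M-V/def2-TZVP is estimated as the one at B3LYP-D3(BJ)/def2-SVP less 4.8 kcal/mol, usually to within 1.2 kcal/mol (how far that span reaches from its median); that margin is on the change of level alone. This step by the rule: -11.6 kcal/mol less 4.8 kcal/mol comes to -16.4 kcal/mol, against -17.5 kcal/mol at ωB97M-V/def2-TZVP, a gap of 1.1 kcal/mol, inside the margin; taken over unchanged, the value at B3LYP-D3(BJ)/def2-SVP would lie 5.9 kcal/mol from the one at ωB97M-V/def2-TZVP.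

How often such an estimate holds was counted on some computed cases of the class; for further cases it may hold less often.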